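In `C/[N:5]=[C:4](\C(F)(F)F)[O:6][c:7]1cccc([N+](=O)[O-])c1>>C[N:5]([C:4](C(F)(F)F)=[O:6])[c:7]1cccc([N+](=O)[O-])c1` I have to make C7-N5 and break C7-O6. The step drawn here, read from left to right, is a Chapman rearrangement.

I read the drawing. C7 is a carbon of the six-membered ring, and the nitro group stands meta to it. N5 carries the methyl group. C4 carries the trifluoromethyl group. So the ring moves from O6 to N5. O6-C4 rises to a double bond, and C4-N5 drops to a single bond.

I fix the structures now. The saddle point and the minima on both sides were optimised at B3LYP-D3(BJ)/def2-SVP, in the gas phase. Every other level is a single point on those geometries. Two questions are open. How high is this saddle point? How far does that number differ from level to level? Unless something else is named, barriers are counted from the reactant at its lowest located minimum and given in electronic energy, in the gas phase, at B3LYP-D3(BJ)/def2-SVP.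

I take the shifts before any barrier, beginning with the dispersion term. At B3LYP-D3(BJ)/def2-SVP, in electronic energy, the D3(BJ) dispersion term moves the barrier, counted from the reactant at its lowest located minimum, by 0.1 kcal/mol: the two values count as about the same. Now I change the basis set. From B3LYP-D3(BJ)/def2-SVP to B3LYP/6-31G(d)//B3LYP-D3(BJ)/def2-SVP the barrier, counted from the reactant at its lowest located minimum, moves by 0.5 kcal/mol: the two values count as about the same (this shift includes the effect of dropping the dispersion correction); both barriers are in electronic energy in the gas phase. I stay on that basis set for the next shift. From B3LYP-D3(BJ)/def2-SVP to M06-2X/6-31G(d)//B3LYP-D3(BJ)/def2-SVP the barrier, counted from the reactant at its lowest located minimum, rises by 4.2 kcal/mol; both barriers are in electronic energy in the gas phase. One shift remains. From B3LYP-D3(BJ)/def2-SVP to ωB97X-D/def2-TZVP//B3LYP-D3(BJ)/def2-SVP the barrier, counted from the reactant at its lowest located minimum, moves by 0.5 kcal/mol: the two values count as about the same; both barriers are in electronic energy in the gas phase.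

Now I write down the barriers themselves, in the same order. In the calculation the step faces a 42.9 kcal/mol barrier above the reactant at its lowest located minimum, in electronic energy at B3LYP-D3(BJ)/def2-SVP in the gas phase. With the dispersion term gone I note a 43.0 kcal/mol barrier above the reactant at its lowest located minimum, in electronic energy at B3LYP/def2-SVP//B3LYP-D3(BJ)/def2-SVP in the gas phase. The next entry is a 42.4 kcal/mol barrier above the reactant at its lowest located minimum, in electronic energy at B3LYP/6-31G(d)//B3LYP-D3(BJ)/def2-SVP in the gas phase. Then comes a 47.1 kcal/mol barrier above the reactant at its lowest located minimum, in electronic energy at M06-2X/6-31G(d)//B3LYP-D3(BJ)/def2-SVP in the gas phase. I add a 43.9 kcal/mol barrier above the reactant at its lowest located minimum, in electronic energy at ωB97X-D/def2-SVP//B3LYP-D3(BJ)/def2-SVP in the gas phase. My final barrier is a 42.4 kcal/mol barrier above the reactant at its lowest located minimum, in electronic energy at ωB97X-D/def2-TZVP//B3LYP-D3(BJ)/def2-SVP in the gas phase.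

One question remains. What separates the two ends of the step at each level? I start with a reaction energy of -20.4 kcal/mol between the reactant and the product, each at its lowest located minimum, in electronic energy at B3LYP-D3(BJ)/def2-SVP in the gas phase. Beside it I put a reaction energy of -18.1 kcal/mol between the reactant and the product, each at its lowest located minimum, in electronic energy at B3LYP/def2-SVP//B3LYP-D3(BJ)/def2-SVP in the gas phase. Next I write a reaction energy of -17.1 kcal/mol between the reactant and the product, each at its lowest located minimum, in electronic energy at B3LYP/6-31G(d)//B3LYP-D3(BJ)/def2-SVP in the gas phase. Then comes a reaction energy of -18.2 kcal/mol between the reactant and the product, each at its lowest located minimum, in electronic energy at M06-2X/6-31G(d)//B3LYP-D3(BJ)/def2-SVP in the gas phase. I add a reaction energy of -22.2 kcal/mol between the reactant and the product, each at its lowest located minimum, in electronic energy at ωB97X-D/def2-SVP//B3LYP-D3(BJ)/def2-SVP in the gas phase. I close with a reaction energy of -21.2 kcal/mol between the reactant and the product, each at its lowest located minimum, in electronic energy at ωB97X-D/def2-TZVP//B3LYP-D3(BJ)/def2-SVP in the gas phase.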